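Let us start with what is drawn. The diene `Cl[C:7]1=[CH:9][CH:8]=[CH:5]C1` is a five-membered ring, and its four reacting carbons run C5, C8, C9, C7. C7 carries the chlorine, C5 carries only hydrogen, and both are tied to the ring's one methylene carbon. The partner `C[CH:6]=[O:2]` offers a carbonyl group, C6 with its methyl group and O2. Two bonds form, C5-C6 and C7-O2, so O2 ends up on the same carbon as the chlorine. C5-C8 and C9-C7 each drop to a single bond, C8-C9 rises to a double bond, and C6-O2 drops to a single bond. We get the bicyclic product `C[C@@H]1O[C@]2(Cl)C=C[C@H]1C2`. At the saddle point the reacting atoms form a ring of six, in the endo shape.

How high is the climb? The forecaster reasoned that a carbonyl group is a poor partner for a simple cyclopentadiene, since its double bond is strong and its orbitals were thought to be poorly matched with those of the diene. It reasoned that the chlorine lends some polarization, but that no acid and no strongly releasing group would help. The barrier was therefore expected to lie somewhat above the all-carbon case. For the reaction energy the forecaster argued that two pi bonds would be traded for two sigma bonds in a bridged skeleton, and that the step should release less energy than its all-carbon analog.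

Now we need a convention: what follows is electronic energy at ωB97M-V/def2-TZVP on geometries from B3LYP-D3(BJ)/def2-SVP in the gas phase wherever nothing else is named, with each barrier counted from the separated molecules. For our saddle point the calculation gives a barrier of 21.0 kcal/mol in electronic energy above the separated molecules at ωB97M-V/def2-TZVP//B3LYP-D3(BJ)/def2-SVP in the gas phase. On that height, the blind forecast of 28.0 kcal/mol for the barrier in electronic energy above the separated molecules at ωB97M-V/def2-TZVP//B3LYP-D3(BJ)/def2-SVP in the gas phase came out 7.0 kcal/mol too high. Across the whole step we find a -12.3 kcal/mol reaction energy in electronic energy between the separate, relaxed molecules of the two sides at ωB97M-V/def2-TZVP//B3LYP-D3(BJ)/def2-SVP in the gas phase. The blind forecast of -12.0 kcal/mol for the reaction energy in electronic energy between the separate, relaxed molecules of the two sides at ωB97M-V/def2-TZVP//B3LYP-D3(BJ)/def2-SVP in the gas phase came out 0.3 kcal/mol too high, which counts as a hit.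

From where do we count? The two partners form a complex on their way in, and starting there we have a barrier of 25.7 kcal/mol in electronic energy above the complex of the two partners at ωB97M-V/def2-TZVP//B3LYP-D3(BJ)/def2-SVP in the gas phase. At the geometry's own level, counted from the complex of the two partners the barrier in electronic energy at B3LYP-D3(BJ)/def2-SVP in the gas phase is 6.9 kcal/mol higher than counted from the separated molecules. One caution: in a basis of this size each partner borrows the other's basis functions once the two are close, which lowers the complex and the transition state by a few kcal/mol against the separated molecules (basis-set superposition).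

Next we keep the geometries and change the level: the barrier in electronic energy above the separated molecules in the gas phase, always with the saddle point and the minima on both sides as optimised at B3LYP-D3(BJ)/def2-SVP, comes to 17.7 kcal/mol at B3LYP-D3(BJ)/def2-SVP, 14.7 kcal/mol at PBE0-D3(BJ)/def2-SVP, 17.2 kcal/mol at PBE0-D3(BJ)/def2-TZVP, 22.1 kcal/mol at ωB97X-D/6-311+G(d,p) and 21.0 kcal/mol at ωB97M-V/def2-TZVP. Taking the shifts one at a time, going from B3LYP-D3(BJ)/def2-SVP to PBE0-D3(BJ)/def2-SVP//B3LYP-D3(BJ)/def2-SVP, in electronic energy in the gas phase, lowers the barrier, counted from the separated molecules, by 3.1 kcal/mol. With the other basis, going from B3LYP-D3(BJ)/def2-SVP to PBE0-D3(BJ)/def2-TZVP//B3LYP-D3(BJ)/def2-SVP, in electronic energy in the gas phase, moves the barrier, counted from the separated molecules, by 0.6 kcal/mol, which counts as about the same. For the third comparison, going from B3LYP-D3(BJ)/def2-SVP to ωB97X-D/6-311+G(d,p)//B3LYP-D3(BJ)/def2-SVP, in electronic energy in the gas phase, raises the barrier, counted from the separated molecules, by 4.4 kcal/mol.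

The medium comes at the end. For toluene, going from the gas phase to a conductor-like polarizable continuum model of toluene at B3LYP-D3(BJ)/def2-SVP, in electronic energy, moves the barrier, counted from the separated molecules, by 0.5 kcal/mol, which counts as about the same, and going from the gas phase to the SMD (solvation model based on density) continuum model of toluene at B3LYP-D3(BJ)/def2-SVP, in electronic energy, raises the barrier, counted from the separated molecules, by 1.3 kcal/mol. For acetonitrile, going from the gas phase to a conductor-like polarizable continuum model of acetonitrile at B3LYP-D3(BJ)/def2-SVP, in electronic energy, moves the barrier, counted from the separated molecules, by 0.7 kcal/mol, which counts as about the same, and going from the gas phase to the SMD (solvation model based on density) continuum model of acetonitrile at B3LYP-D3(BJ)/def2-SVP, in electronic energy, raises the barrier, counted from the separated molecules, by 1.3 kcal/mol.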